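We put `C[CH2:1][C:3](N)=[C:5](O)[OH:6]` on the board and ask what the forecaster thought on seeing it. The forecaster pictured a closed loop of reacting atoms, with the hydrogen on C1 and the hydroxyl hydrogen on O6 at the two ends of one chain. It reasoned that the two hydrogens would have to come within bonding distance of each other while both parent bonds were still largely intact. The forecaster argued that such a loop with two hydrogens in it should be costly to reach, and it reasoned that the amino group and the second hydroxyl group would help only a little. The forecaster judged that the barrier should be governed by the intrinsic cost of that hydrogen-transfer loop. On the lengths, the forecaster thought that the bond from oxygen to hydrogen should be stretched somewhat more in relative terms than the bond from carbon to hydrogen, and it expected both to remain short of broken. The forecaster concluded that bond breaking and bond making would be about equally advanced, so that the transition state should lie centrally on the path.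

Now we read the drawing for ourselves. C1-H1 breaks, O6-H6 breaks, and H6-H1 forms, giving `C/[CH:1]=[C:3](/N)[C:5](=[O:6])O` and `[H][H]`. The double bond drawn at C5-C3 drops to a single bond, C1-C3 rises to a double bond, and C5-O6 rises to a double bond. The reacting atoms close a ring of six at the transition state, and the path runs in one stage.

We begin with the geometry. The carbon end starts with C1-H1 measuring 1.11 Å at the reactant end of the path, and the optimised saddle point has C1-H1 measuring 1.61 Å at the transition state. The forecast of 1.45 Å for C1-H1 came out 0.16 Å too short. Then we turn to the oxygen end, where we find O6-H6 measuring 0.97 Å at the reactant end of the path and O6-H6 measuring 1.35 Å at the transition state. For this second distance, the forecast of 1.25 Å for O6-H6 came out 0.10 Å too short, which counts as a hit. But the guess that O6-H6 would be stretched more in relative terms than C1-H1 does not hold: C1-H1 is the more stretched. Between the two hydrogens the saddle point shows H6-H1 measuring 0.96 Å, against H6-H1 measuring 0.76 Å at the product end of the path.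

How high is the climb? A word on conventions before we write an energy: the level is ωB97M-V/def2-TZVP//B3LYP-D3(BJ)/def2-SVP in the gas phase and the energies are given in electronic energy, unless something else is named; a barrier is counted from the minimum at the reactant end of the path. The calculation finds a barrier of 54.1 kcal/mol in electronic energy above the minimum at the reactant end of the path at ωB97M-V/def2-TZVP//B3LYP-D3(BJ)/def2-SVP in the gas phase. The blind forecast of 55.0 kcal/mol for the barrier in electronic energy above the minimum at the reactant end of the path at ωB97M-V/def2-TZVP//B3LYP-D3(BJ)/def2-SVP in the gas phase came out 0.9 kcal/mol too high, which counts as a hit.

What is left is the question of where on the path the saddle point lies, and for that we need bond orders. Let us agree that by bond order is meant the Wiberg bond order in the IAO basis, by charge the IAO charge, at B3LYP-D3(BJ)/def2-SVP. In those terms C1-H1 has made 63% of its change in bond order at the transition state, and O6-H6 has made 58% of its change in bond order. For the new bond, H6-H1 has made 49% of its change in bond order. Over all of them, the three forming and breaking bonds have made 57% of their change in bond order on average, with a synchronicity of 0.93 at the transition state. As to its place on the path, the blind forecast that the transition state would be central holds: the transition state is central.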